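Question: for the loss of acetic acid from `CC(=O)OCC1CCCC1`, how high is the barrier, how long are the breaking bonds at the saddle point, and where on the path does that saddle point lie?

The forecaster thought at once of a ring of reacting atoms in which the carbonyl oxygen would reach round to the hydrogen on the ring carbon. The labelled structure `C[C:3](=[O:7])[O:6][CH2:5][CH:9]1CCCC1` makes the bookkeeping plain. O7 is the carbonyl oxygen of the acetate, O6 the ester oxygen, C5 the methylene carbon that carries O6, and C9 the carbon of the five-membered carbocycle that carries H9. H9-O7 forms, H9-C9 breaks and C5-O6 breaks. C9-C5 rises to a double bond, O6-C3 rises to a double bond, and C3-O7 drops to a single bond. The products are `CC(=O)O` and `C=C1CCCC1`.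

The forecaster reasoned that the carbon losing the ester oxygen is primary and would offer little support for positive character. It reasoned that this should keep the barrier near the top of what eliminations of this sort require. The forecaster thought that the tertiary carbon giving up the hydrogen would help somewhat, and that the five-membered ring should add no great penalty to the new exocyclic alkene. The forecaster argued that closing the ring of reacting atoms would cost some freedom. As to geometry, the forecaster pictured the bond between carbon and oxygen as considerably stretched, while it pictured the hydrogen roughly midway between its old and its new partner. The forecaster concluded that a cleavage gone some way and a hydrogen partly across should put the saddle point in the middle of the path.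

Now to the optimised structures, beginning with geometry. The reacting atoms H9, C9, C5, O6, C3 and O7 form a ring of six atoms at the saddle point, and the path runs in one stage. The bond to hydrogen starts with an H9-C9 distance of 1.10 Å at the reactant end of the path, and the calculation finds an H9-C9 distance of 1.29 Å at the transition state. The forecast of 1.35 Å for H9-C9 came out 0.06 Å too long, which counts as a hit. On the other side of the hydrogen stands an H9-O7 distance of 1.34 Å. The bond to the ester oxygen starts with a C5-O6 distance of 1.44 Å at the reactant end of the path and is found with a C5-O6 distance of 2.00 Å at the transition state. For this second length, the forecast of 2.05 Å for C5-O6 came out 0.05 Å too long, which counts as a hit.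

The energy needs a convention: barriers are counted from the reactant at its lowest located minimum; unless something else is named they are given in free energy (harmonic, 1 M), in the gas phase, at ωB97M-V/def2-TZVP//B3LYP-D3(BJ)/def2-SVP. The climb to the saddle point comes out as a barrier in free energy (harmonic, 1 M) above the reactant at its lowest located minimum at ωB97M-V/def2-TZVP//B3LYP-D3(BJ)/def2-SVP in the gas phase that comes to 47.8 kcal/mol. The blind forecast of 43.0 kcal/mol for the barrier in free energy (harmonic, 1 M) above the reactant at its lowest located minimum at ωB97M-V/def2-TZVP//B3LYP-D3(BJ)/def2-SVP in the gas phase came out 4.8 kcal/mol too low. Across the whole step the computed balance is a 2.6 kcal/mol reaction energy in free energy (harmonic, 1 M) between the separate, relaxed molecules of the two sides at ωB97M-V/def2-TZVP//B3LYP-D3(BJ)/def2-SVP in the gas phase.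

What remains is the place of the saddle point on the path, which is read from bond orders; the charges are IAO charges and the bond orders are of Wiberg's kind, in the IAO basis, at B3LYP-D3(BJ)/def2-SVP. For the three bonds that form or break, H9-O7 stands at 44% of its change in bond order at the transition state, H9-C9 stands at 51% of its change in bond order and C5-O6 stands at 59% of its change in bond order. On average the three forming and breaking bonds stand at 52% of their change in bond order. On the position, the blind forecast that the transition state would be central holds: the saddle point is central.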